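We put two reactions on the board, `C[C:9](N)([CH:7]=O)[NH:11][CH:6]=O>>[H]/[N:11]=[C:9](\C)N.O=[CH:6][CH:7]=O` and next to it `C[CH2:14][O:3][C:1](O)(O)[NH2:10]>>O[C:1](O)=[NH:10].C[CH:14]=[O:3].[H][H]`. Which of the two has the higher barrier, the fragmentation of the formamide into an amidine and glyoxal or the fragmentation of the ethoxy compound into an imine, acetaldehyde and dihydrogen, and is the answer the same in electronic energy and in free energy?

Let us begin with the first reaction. The reactant is `C[C:9](N)([CH:7]=O)[NH:11][CH:6]=O`, one molecule built around the carbon C9. C9 carries four different things: a methyl group, an amino group, a formyl group whose carbon is C7, and the nitrogen N11. N11 is the nitrogen of a formamide: it holds one hydrogen and the other formyl carbon, C6. We have two aldehyde-type carbons, C7 and C6, each with its own hydrogen and its own oxygen, and C9 and N11 stand between them. We walk round with the pen: C9, C7, C6, N11, and back to C9. The reacting atoms form a ring of four atoms. C9-C7 breaks and N11-C6 breaks. C7-C6 forms, and the two formyl groups are now joined carbon to carbon. C9-N11 rises to a double bond. Two bonds break and one forms. At the end we have two molecules. One is glyoxal, `O=[CH:6][CH:7]=O`. The other is acetamidine, `[H]/[N:11]=[C:9](\C)N`, in which C9 keeps its methyl group and its amino group and is doubly bonded to N11. Every hydrogen stays on the atom that held it at the start: three on the methyl carbon, two on the amino nitrogen, one on N11, one on C7 and one on C6. We count eight bonds to hydrogen in the reactant, and we find all eight again in the products.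

Now the second reaction. Its reactant, `C[CH2:14][O:3][C:1](O)(O)[NH2:10]`, is again one molecule around one carbon, C1, and all four single bonds of C1 go to heteroatoms: two hydroxyl groups, the amino nitrogen N10, and the oxygen O3 of an ethoxy group. O3 leads on to the methylene carbon C14, and C14 carries a methyl group. The two named hydrogens are H14 on C14 and H10 on N10. Again we walk round: C1, O3, C14, H14, H10, N10, and back to C1. The reacting atoms form a ring of six atoms, and two of the six are hydrogens. C14-H14 breaks, N10-H10 breaks, and C1-O3 breaks. H10-H14 forms, and there is our dihydrogen, `[H][H]`. C14-O3 rises to a double bond, and the fragment that holds it is acetaldehyde, `C[CH:14]=[O:3]`. C1-N10 rises to a double bond, and what remains is `O[C:1](O)=[NH:10]`, a carbon with two hydroxyl groups and an imino group. Three bonds break and one forms, and three molecules stand at the end. The bonds to hydrogen in the reactant are three on the methyl carbon, two on C14, two on N10 and one on each hydroxyl oxygen: nine.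

We step back and look at both drawings. Each reaction starts at a carbon with four single bonds, one of them to an amino group. Each turns a carbon-nitrogen single bond into a double bond and sets free a carbonyl compound. Each runs through a closed loop of reacting atoms. They part in much else. The loop has four members on one side of the board and six on the other. One loop is made of carbon and nitrogen alone, the other holds an oxygen and two hydrogens. One reaction gives two fragments, the other three. One makes a carbon-carbon bond, the other a bond between two hydrogens. Reading the two drawings against each other, in the second reaction a hydrogen is among the atoms whose bonds form or break, in the first reaction none is; both start from one molecule and end as more than one.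

Each barrier is counted from the minimum at the reactant end of the path; all stand at ωB97M-V/def2-TZVP on geometries from B3LYP-D3(BJ)/def2-SVP in the gas phase. A frequency calculation at B3LYP-D3(BJ)/def2-SVP gives the zero-point and thermal terms; the temperature is 298.15 K. From electronic energy to free energy, the first reaction's barrier in kcal/mol reads 66.4 (electronic energy), 64.1 (zero-point energy added), 63.8 (enthalpy), 64.7 (free energy, harmonic, 1 atm), 64.3 (free energy, low modes after Grimme, 1 M). The second reaction's barrier in kcal/mol: electronic energy 67.1; with zero-point energy 60.1; enthalpy 60.4; free energy (harmonic, 1 atm) 59.4; free energy (low modes after Grimme, 1 M) 59.5. Moving the standard state from 1 atm to 1 M leaves both free-energy barriers as they are: in each reaction one species goes in and one saddle point comes out. The low modes' treatment after Grimme moves the first reaction's barrier by about -0.3 and the second's by about +0.1 kcal/mol in the last step, apart from the standard state.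

For our four-atom loop that joins the two formyl groups, -2.3 kcal/mol is the first reaction's zero-point step; the 2,894 reactions from one molecule with no hydrogen among the atoms whose bonds form or break, whose changing bonds close a ring of four, have a median of -1.9, with the first tenth at -3.3 and the last at -0.8 kcal/mol: it lies between the two tenths. The six-atom loop that expels dihydrogen comes next: -7.0 kcal/mol is the second reaction's zero-point step; the 1,084 reactions from one molecule with a hydrogen among the atoms whose bonds form or break, whose changing bonds close a ring of six, have a median of -3.9, with the first tenth at -5.4 and the last at -2.1 kcal/mol: it lies below the first. Side by side, formyl coupling against dihydrogen release, with zero-point energy the second reaction's barrier changes by -7.0 and the first reaction's by -2.3 kcal/mol: the lower step, by 4.7 kcal/mol, is the second reaction's. We counted the bonds to hydrogen off the drawings, and in the calculation above 2,500 cm-1 the first reaction has eight modes in the reactant and eight at the saddle point, the second nine and seven; in both the first count equals the number of bonds to hydrogen atoms; in the second reaction two bonds to hydrogen break, C14-H14 and N10-H10, and two such modes are missing at the saddle point; in the first reaction none breaks and none is missing. With C14-H14 and N10-H10 marked on the board, the computed split is at hand: the modes above 2,500 cm-1 move the first reaction's barrier by -0.6 and the second's by -9.9 kcal/mol: the second reaction's part is the lower by 9.3 kcal/mol; all other modes together move the first's by -1.7 and the second's by +2.9 kcal/mol. For our pair, a heavy-atom loop beside a loop with two hydrogens in it, the zero-point step is the lower where a hydrogen is among the atoms whose bonds form or break, as in 78 of 100 pairs of this kind. The modes above 2,500 cm-1 are the stretches of the bonds to hydrogen; in the second reaction the two bonds to hydrogen that break have no such stretch at the saddle point, and these stretches' zero-point energy comes off the barrier. Back to the question we opened with, amidine and glyoxal against imine, acetaldehyde and dihydrogen: in electronic energy the two barriers lie within 1.0 kcal/mol of each other; in free energy (low modes after Grimme, 1 M) the first reaction's is the higher by 4.8 kcal/mol.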